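Look at the two partners before anything else. One is `[O:5]=[C:7](O)O`: its carbon C7 carries two hydroxyl groups and a double bond to O5. The other is `C/[CH:9]=[C:8](/C)N`: its carbon C8 bears an amino group and a methyl group, and its neighbour C9 bears a methyl group and a hydrogen. The product is `C[C@H:9]1[O:5][C:7](O)(O)[C@@:8]1(C)N`, a ring of four atoms as drawn, made of C7, C8, C9 and O5. What has to happen? C8-C7 forms and C9-O5 forms. In the drawn structures C8-C9 drops to a single bond and C7-O5 drops to a single bond as well.

What would you say with nothing but these drawings in hand? A forecaster who saw only the structures tried it. The forecaster reasoned that the carbon of the acid, flanked by two hydroxyl groups, should be a poor electrophile, and that both partners would give up stabilisation on reacting. It reasoned that the amine-bearing carbon would normally not be the attacking end of such an alkene, so a polar lead-in should bring no help here. The forecaster concluded that the barrier should be high and put a figure on it. The forecaster thought that positive charge on C9 would be poorly supported, so both new bonds should be made in a single passage. Within that passage it expected the carbon-carbon contact to move slightly ahead of the closure by oxygen. The forecaster argued that the small ring would make the product costly, so the saddle point should lie late.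

Now walk along the path. You need two conventions. For energies, barriers are counted from the complex of the two partners; unless something else is named they are given in electronic energy, in the gas phase, at B3LYP-D3(BJ)/def2-SVP. For the bonds, charges are IAO charges and bond orders are Wiberg bond orders in the IAO basis.

Where do the four reacting atoms stand on the way up? Watch the two new contacts: 28% into the stretch of the path in which the bonds change, the electronic energy at B3LYP-D3(BJ)/def2-SVP in the gas phase stands at 59.6 kcal/mol above the complex of the two partners; C8-C7 is 1.99 Å long (bond order 0.25), C9-O5 is 2.22 Å long (0.06).

Keep your eyes on the same two distances and move on past the top. Here, 49% into that stretch the energy stands at 66.4 kcal/mol; C8-C7 is 1.80 Å long (bond order 0.58), C9-O5 is 2.09 Å long (0.34).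

How high is the top itself? The path passes over a barrier of 67.2 kcal/mol in electronic energy above the complex of the two partners at B3LYP-D3(BJ)/def2-SVP in the gas phase. On the same geometries the second method yields a barrier of 64.8 kcal/mol in electronic energy above the complex of the two partners at ωB97M-V/def2-TZVP//B3LYP-D3(BJ)/def2-SVP in the gas phase. As for the height, the blind forecast of 41.0 kcal/mol for the barrier in electronic energy above the complex of the two partners at B3LYP-D3(BJ)/def2-SVP in the gas phase came out 26.2 kcal/mol too low.

Where on the path does the saddle point lie? The transition state comes at 43% of the stretch of the path in which the bonds change. On its position, then: the blind forecast that the transition state would be late does not hold: judged by how far the bond changes have come, the transition state is central.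

Does the ring close in one go? The forecast that the path would run in one stage holds: along the path the bonds change in one stage.

That leaves the sequence of the two new bonds. In the calculation, C8-C7 reaches half of its change at 40% of the stretch of the path in which the bonds change, and C9-O5 reaches half of its change at 55% of that stretch. Turning to the sequence: the blind forecast that C8-C7 would change before C9-O5 along the path has the numbers leaning in its favour: they put C8-C7 ahead, though not by enough on every measure for a firm call.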